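Study notes, reading `CO[C:7](C)=[C:3]=O.COC(=O)OC[CH:1]=[O:6]>>COC(=O)OC[C@@H:1]1[C@@:7](C)(OC)[C:3](=O)[O:6]1` from the groups outward. On the ketene, C7 carries a methyl group and a methoxy group and is double-bonded to C3, and C3 carries only one further atom, a double-bonded oxygen that has no label. On the other molecule, C1 is an aldehyde carbon: it has one hydrogen, a double bond to O6 and a methylene group. That methylene leads through an oxygen to a carbonate carbon, which bears a carbonyl oxygen and a methoxy group. The step drawn here, read from left to right, is a [2+2] cycloaddition of a ketene with a carbonyl compound to a beta-lactone.

Four atoms carry the change: C7 and C3 from the ketene, C1 and O6 from the aldehyde. Two bonds form, and each joins one molecule to the other. C7-C1 is the new carbon-carbon bond, between the ketene carbon that bears the methyl and methoxy groups and the aldehyde carbon. C3-O6 is the new carbon-oxygen bond, between the middle carbon of the ketene and the aldehyde oxygen. C7-C3 drops to a single bond. C1-O6 drops to a single bond. Neither of these two breaks, so C7 stays joined to C3 and C1 stays joined to O6. The carbonate takes part in none of these bond changes.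

New in the product is a four-membered ring of C1, C7, C3 and O6. C3 now bears the ring oxygen O6 and keeps its double-bonded oxygen, which makes it a ring carbonyl carbon. C7 now has four carbon or oxygen neighbours: methyl, methoxy, C1 and C3. C1 bears its hydrogen, the methylene group, C7 and O6. Both C1 and C7 are drawn with a defined configuration.

Counted from the separated molecules; in this class two molecules meet at the saddle point; all at B3LYP-D3(BJ)/def2-SVP in the gas phase, the geometries and harmonic frequencies too. Zero-point energy is what a molecule's vibrations keep at absolute zero; a barrier takes in its change from starting point to saddle point. 9.3 kcal/mol in electronic energy, 11.0 kcal/mol with zero-point energy: a correction of +1.7 kcal/mol. Four in five of 380 counted reactions of the class show a correction from +1.2 kcal/mol to +1.9 kcal/mol, median +1.6 kcal/mol. What to try on a further reaction of the class: add 1.6 kcal/mol, allow a margin of 0.4 kcal/mol; at least four cases in five stayed inside that. Here: 10.9 kcal/mol by the sum, 11.0 kcal/mol by the calculation: 0.1 kcal/mol apart, inside the margin.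

How often such an estimate holds was counted on some computed cases of the class; for further cases it may hold less often.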